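Start at the reactant end of the path, with no bond changed yet: two separate molecules, the diazo compound `CC=[N+]=[N-]` and the thiocarbonyl compound `CC=S`. The step as drawn, labels on: `C[CH:6]=[N+:4]=[N-:5].C[CH:7]=[S:3]>>C[C@@H:6]1[N:4]=[N:5][C@@H:7](C)[S:3]1`. As drawn, from left to right, this step is a 1,3-dipolar cycloaddition of a diazo compound to a thiocarbonyl group.

Note to self: go through the atoms one at a time. In the diazo compound the chain of reacting atoms runs C6, N4, N5. C6 carries one methyl group and one hydrogen, and it is double-bonded to N4. N4 has the formal plus charge and carries no substituent. N5, the terminal atom, has the formal minus charge and carries no substituent either. In the thiocarbonyl compound, C7 also carries one methyl group and one hydrogen, and it is double-bonded to S3. S3 has no other neighbour and no formal charge. So each reacting carbon bears the same pair of groups, methyl and hydrogen, and neither molecule has a ring.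

Now the bonds. C6-S3 forms, joining the diazo carbon to the sulfur. N5-C7 forms, joining the terminal nitrogen to the thiocarbonyl carbon. These are the two new bonds, and they belong to the same step. C6-N4 drops to a single bond, and S3-C7 drops to a single bond. N4-N5 is drawn double in both structures. Counting neighbours as a check: C6 and C7 each go from three neighbours to four, S3 and N5 each go from one neighbour to two, and N4 keeps two. The formal charges on N4 and N5 are gone in the product.

The product `C[C@@H:6]1[N:4]=[N:5][C@@H:7](C)[S:3]1` is a five-membered ring, running C6, N4, N5, C7, S3 and back to C6. S3 is bonded to both ring carbons, and the two nitrogens stand side by side, N4 on C6 and N5 on C7. Each ring carbon keeps its methyl group and its hydrogen, the methyl groups stay outside the ring, and C6 and C7 are both drawn as stereocentres.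

At the saddle point the reacting atoms form a ring of five atoms.

Counted from the complex of the two partners, the energies are electronic, at B3LYP-D3(BJ)/def2-SVP in the gas phase; how far a bond has come is measured by the share made of its change in Wiberg bond order from end to end of the path. The step has a barrier of 4.1 kcal/mol and a reaction energy of -28.1 kcal/mol. The saddle point has C6-S3 at 2.51 Å (bond order 0.29) and N5-C7 at 2.26 Å (bond order 0.30). The 49 steps of its class, computed alike, have a median of 31% for how far the two forming bonds have come at the saddle point, and eight of ten lie between 27% and 37%; here it is 27% on the mean: this step lies at the lower edge of that span, within a point of its end. Halved at the median of their reaction energies, -23.1 kcal/mol, these steps show a median of 28% at the saddle points of the more downhill half and of 36% in the other half: in this class the bonds have come less far at the saddle points of the more downhill steps; this step is of the more downhill half. The 154 classes computed alike, cut in three by their median reaction energies: in the most downhill third (-108.0 kcal/mol to -35.0 kcal/mol) the classes' saddle points lie at a median of 26%, in the middle third at 39%, in the third at the uphill end (-10.0 kcal/mol to +38.3 kcal/mol) at 51%; this step's class, at -23.1 kcal/mol, is of the middle third; for related steps textbooks know this direction, the more downhill the earlier the saddle point, as the Hammond postulate. A next step of this step's class has 6 points to allow for around the class's median: eight of ten or more of its steps keep within that; less far the more downhill that next step is. For steps of this kind the more reliable ωB97M-V/def2-TZVP puts the reaction energy about 8 kcal/mol lower than B3LYP-D3(BJ)/def2-SVP does, which would make it about -36 kcal/mol for this step. At ωB97M-V/def2-TZVP the median reaction energy for this step's class would be about -31 kcal/mol in place of -23.1 kcal/mol.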